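In `C1CC[S:6]C1.CC[C@H:3](C)[Cl:5]>>CC[C@@H:3](C)[S+:6]1CCCC1.[Cl-:5]`, two bonds change: S6-C3 forms and C3-Cl5 breaks. As drawn, from left to right, this step is a bimolecular alkylation of a sulfide by an alkyl halide to a sulfonium salt. The sulfur atom S6 belongs to a saturated five-membered ring of four carbons and itself, and it carries no formal charge on the left of the arrow. C3 bears a hydrogen, a methyl group, an ethyl group and the chlorine Cl5. On the right, S6 has three bonds to carbon and a formal positive charge, and Cl5 stands alone as chloride with a formal negative charge: a neutral pair has become a pair of ions. One saddle point lies between these two sides. How high is it? What number does it carry in each kind of energy, and what number at each level of theory on the same geometries? Where does the step end?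

Barriers are counted from the separated molecules; unless something else is named they are given in electronic energy, in a conductor-like polarizable continuum model of acetonitrile, at ωB97M-V/def2-TZVP//B3LYP-D3(BJ)/ma-def2-SVP (with p functions on hydrogen); the geometries were optimised in that medium too. For this saddle point the calculation finds a barrier of 21.6 kcal/mol in electronic energy above the separated molecules at ωB97M-V/def2-TZVP//B3LYP-D3(BJ)/ma-def2-SVP (with p functions on hydrogen) in a conductor-like polarizable continuum model of acetonitrile.

The other kinds of energy come next, one at a time. Zero-point energy is the vibrational energy that a molecule retains even in its lowest vibrational state. With it included, the saddle point carries a barrier of 21.3 kcal/mol in electronic energy with zero-point energy above the separated molecules at ωB97M-V/def2-TZVP//B3LYP-D3(BJ)/ma-def2-SVP (with p functions on hydrogen) in a conductor-like polarizable continuum model of acetonitrile. Enthalpy, the next kind, gives a barrier of 21.7 kcal/mol in enthalpy above the separated molecules at ωB97M-V/def2-TZVP//B3LYP-D3(BJ)/ma-def2-SVP (with p functions on hydrogen) in a conductor-like polarizable continuum model of acetonitrile. The step from there to free energy brings a barrier of 32.0 kcal/mol in free energy (harmonic, 1 atm) above the separated molecules at ωB97M-V/def2-TZVP//B3LYP-D3(BJ)/ma-def2-SVP (with p functions on hydrogen) in a conductor-like polarizable continuum model of acetonitrile. The low modes are the next choice: treated after Grimme, they give a barrier of 33.1 kcal/mol in free energy (low modes after Grimme, 1 atm) above the separated molecules at ωB97M-V/def2-TZVP//B3LYP-D3(BJ)/ma-def2-SVP (with p functions on hydrogen) in a conductor-like polarizable continuum model of acetonitrile. The standard state is the remaining choice. Changing it yields a barrier of 30.1 kcal/mol in free energy (harmonic, 1 M) above the separated molecules at ωB97M-V/def2-TZVP//B3LYP-D3(BJ)/ma-def2-SVP (with p functions on hydrogen) in a conductor-like polarizable continuum model of acetonitrile, and for the other treatment of the low modes a barrier of 31.2 kcal/mol in free energy (low modes after Grimme, 1 M) above the separated molecules at ωB97M-V/def2-TZVP//B3LYP-D3(BJ)/ma-def2-SVP (with p functions on hydrogen) in a conductor-like polarizable continuum model of acetonitrile.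

The kind of energy now stays electronic, and the level of theory is varied on unchanged geometries. On the geometries optimised at B3LYP-D3(BJ)/ma-def2-SVP (with p functions on hydrogen), the saddle point's and those of the minima on both sides, the barrier in electronic energy above the separated molecules in a conductor-like polarizable continuum model of acetonitrile comes to 11.8 kcal/mol at B3LYP-D3(BJ)/ma-def2-SVP (with p functions on hydrogen), 15.2 kcal/mol at B3LYP-D3(BJ)/def2-TZVP, 21.5 kcal/mol at ωB97X-D/def2-TZVP and 21.6 kcal/mol at ωB97M-V/def2-TZVP.

The step closes with a reaction energy of -6.3 kcal/mol in electronic energy between the minima at the two ends of the path at B3LYP-D3(BJ)/ma-def2-SVP (with p functions on hydrogen) in a conductor-like polarizable continuum model of acetonitrile. The same step has a reaction energy of -2.1 kcal/mol in electronic energy between the minima at the two ends of the path at ωB97M-V/def2-TZVP//B3LYP-D3(BJ)/ma-def2-SVP (with p functions on hydrogen) in a conductor-like polarizable continuum model of acetonitrile.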